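Which groups sit on the reacting atoms of `FC(F)(F)[C:3]1=[CH:8][C@H:1](c2ccoc2)[O:5]1>>FC(F)(F)[C:3](/[CH:8]=[CH:1]/c1ccoc1)=[O:5]`?

As drawn, from left to right, this step is a four-electron ring opening of a 2H-oxete.

C3 carries the trifluoromethyl group. C1 carries one hydrogen and a furan ring, joined through the carbon next but one to the furan oxygen, and it is the stereocentre of the reactant. C8, which stands between C3 and C1, carries one hydrogen.

What is the skeleton of the reactant? It is a four-membered ring of O5, C1, C8 and C3, with a double bond drawn between C3 and C8 and with O5 bound to both C1 and C3.

Which bonds change? O5-C1 breaks, and the ring opens at that point. O5-C3 rises to a double bond. C3-C8 drops to a single bond. C8-C1 rises to a double bond.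

What is the product? It is an open-chain enone: O5 is the carbonyl oxygen on C3, and the double bond between C8 and C1 is drawn trans, with C3 on one side and the furan ring on the other.

A solvent model enters by single points alone, on the geometries optimised in the gas phase; the level is B3LYP-D3(BJ)/def2-SVP throughout, and the kind of energy is electronic; the zero of every barrier is the reactant at its lowest located minimum.

From the gas phase to a conductor-like polarizable continuum model of toluene this step's barrier goes from 14.2 kcal/mol to 12.9 kcal/mol, and the shift is -1.3 kcal/mol.

With 318 steps of this class counted, the shift of the barrier has -0.9 kcal/mol as its median and -1.3 kcal/mol to -0.4 kcal/mol as the span of eight in ten; this step is one of the counted; it lies at the lower edge of that span.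

Turning to a further step of this class, to get the barrier in the conductor-like model of toluene, take 0.9 kcal/mol off the one in the gas phase; the margin on that is 0.5 kcal/mol, the span's greatest distance from the median; the margin tells how well the one medium's barrier can stand in for the other's, nothing on the continuum model's accuracy; more than half of the median shift is margin here (0.5 kcal/mol of 0.9 kcal/mol): the direction carries to a further step, the size much less so.

This step's barrier by the rule is 14.2 kcal/mol less 0.9 kcal/mol, which is 13.3 kcal/mol; the barrier computed in the conductor-like model of toluene is 12.9 kcal/mol, a distance of 0.4 kcal/mol, inside the margin; the barrier in the gas phase, left as it is, lies 1.3 kcal/mol from the value computed in the conductor-like model of toluene.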